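Start with the drawing: `O=C(c1cccc([C:9]#[N+:7][S-:4])c1)C(F)(F)F.Cl[C:3]#[CH:2]>>O=C(c1cccc(-[c:9]2[n:7][s:4][cH:2][c:3]2Cl)c1)C(F)(F)F`. On the left, C9 carries a benzene ring and is triple-bonded to N7, which is joined to S4. N7 bears a formal plus charge and S4 a formal minus charge. The same benzene ring holds a ketone with a trifluoromethyl group, meta to the ring carbon that bears C9. The partner is a small alkyne with chlorine on C3 and hydrogen on C2. C9 and S4 are the two ends of the three-atom chain, and C3 and C2 are the two ends of the triple bond. On the right, C9-C3 forms as a new bond and S4-C2 forms as another. Chlorine stays on C3, so in the product it stands on the ring carbon next to the one holding the benzene ring. The product ring has five members, with nitrogen and sulfur side by side.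

The step drawn here, read from left to right, is a 1,3-dipolar cycloaddition of a nitrile sulfide to an alkyne.

Before planning around this step, I want a number for the climb to the saddle point. How high is it? From which starting point is that height taken? And how much of the number depends on the way the energy was worked out?

Barriers are counted from the separated molecules; unless something else is named they are given in electronic energy, in the gas phase, at ωB97M-V/def2-TZVP//B3LYP-D3(BJ)/def2-SVP. The calculation puts the step at an 11.4 kcal/mol barrier in electronic energy above the separated molecules at ωB97M-V/def2-TZVP//B3LYP-D3(BJ)/def2-SVP in the gas phase. Two separated molecules are one starting point. The complex of the two is another, and the same saddle point read from there carries a 17.5 kcal/mol barrier in electronic energy above the complex of the two partners at ωB97M-V/def2-TZVP//B3LYP-D3(BJ)/def2-SVP in the gas phase.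

The level behind the geometries offers the same comparison of the two starting points. Counted from the complex of the two partners the barrier in electronic energy at B3LYP-D3(BJ)/def2-SVP in the gas phase is 8.0 kcal/mol higher than counted from the separated molecules. One caution: in a basis of this size each partner borrows the other's basis functions once the two are close, which lowers the complex and the transition state by a few kcal/mol against the separated molecules (basis-set superposition).

Now keep the structures as they are and change only the way the energy is worked out. What happens to the height of the climb? The barrier in electronic energy above the separated molecules in the gas phase, always with the saddle point and the minima on both sides as optimised at B3LYP-D3(BJ)/def2-SVP, comes to 7.6 kcal/mol at B3LYP-D3(BJ)/def2-SVP, 15.7 kcal/mol at B3LYP/6-31G(d), 10.0 kcal/mol at B3LYP-D3(BJ)/def2-TZVP, 12.1 kcal/mol at M06-2X/6-31G(d) and 11.4 kcal/mol at ωB97M-V/def2-TZVP.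

Each of these can also be read as a shift from the level of the geometries. Set against B3LYP-D3(BJ)/def2-SVP, B3LYP/6-31G(d)//B3LYP-D3(BJ)/def2-SVP raises the barrier, counted from the separated molecules, by 8.1 kcal/mol, both in electronic energy in the gas phase. Next, set against B3LYP-D3(BJ)/def2-SVP, B3LYP-D3(BJ)/def2-TZVP//B3LYP-D3(BJ)/def2-SVP raises the barrier, counted from the separated molecules, by 2.4 kcal/mol, both in electronic energy in the gas phase. Then, set against B3LYP-D3(BJ)/def2-SVP, M06-2X/6-31G(d)//B3LYP-D3(BJ)/def2-SVP raises the barrier, counted from the separated molecules, by 4.5 kcal/mol, both in electronic energy in the gas phase.

Last comes the surrounding medium: what does a continuum around the molecules do to the climb? Going from the gas phase to a conductor-like polarizable continuum model of acetonitrile at B3LYP-D3(BJ)/def2-SVP, in electronic energy, raises the barrier, counted from the separated molecules, by 2.4 kcal/mol, and going from the gas phase to the SMD (solvation model based on density) continuum model of acetonitrile at B3LYP-D3(BJ)/def2-SVP, in electronic energy, raises the barrier, counted from the separated molecules, by 2.4 kcal/mol. For the second solvent on hand, going from the gas phase to a conductor-like polarizable continuum model of toluene at B3LYP-D3(BJ)/def2-SVP, in electronic energy, raises the barrier, counted from the separated molecules, by 1.2 kcal/mol, and going from the gas phase to the SMD (solvation model based on density) continuum model of toluene at B3LYP-D3(BJ)/def2-SVP, in electronic energy, raises the barrier, counted from the separated molecules, by 1.7 kcal/mol.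

That leaves the far end of the path, the finished ring.

The step has a reaction energy of -86.9 kcal/mol in electronic energy between the minima at the two ends of the path at ωB97M-V/def2-TZVP//B3LYP-D3(BJ)/def2-SVP in the gas phase. The step shows a reaction energy of -78.0 kcal/mol in electronic energy between the minima at the two ends of the path at B3LYP-D3(BJ)/def2-SVP in the gas phase.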